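The question is how high the barrier of the step `COC(=O)CC[S:4]C.C[CH2:7][Br:8]>>COC(=O)CC[S@+:4](C)[CH2:7]C.[Br-:8]` stands, how long its two changing bonds are at the transition state, and what that transition state looks like.

The forecaster could see the structures, the bonds that change, the level and the medium, and it could see no number of the calculation. The step drawn here, read from left to right, is a bimolecular alkylation of a sulfide by an alkyl halide to a sulfonium salt. Partner A is `COC(=O)CC[S:4]C`, which bears S4, and partner B is `C[CH2:7][Br:8]`, which bears C7 and Br8. As drawn, S4 carries a methyl group and a chain of two methylene groups that leads to the ester group. C7 is the methylene carbon of the ethyl group, joined to a methyl group and to Br8. The bond S4-C7 forms and C7-Br8 breaks. The neutral pair on the left ends as a sulfonium cation and a bromide anion on the right.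

The forecaster reasoned that a primary carbon was an easy target for the sulfur atom. It thought that soft sulfur and a good leaving group like bromide made a well matched pair. The ester group was thought to lower the electron density at sulfur slightly through induction. The methyl group on C7 was thought to slow the attack somewhat. The forecaster argued that the cost in entropy of bringing two molecules together came on top of the intrinsic ease of the attack, and it judged the barrier from these two things.

For the lengths, the forecaster expected the carbon-bromine bond to be stretched from its normal length. It expected the forming sulfur-carbon bond to be similarly elongated from a normal bond of the product. The forecaster reasoned that the large sulfur atom should make that distance a bit longer than the carbon-bromine one, but this argument from size is mistaken, since sulfur is smaller than bromine. The forecaster assumed that the two bonds would be roughly symmetric in their progress. It concluded that the transition state would be central.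

Now to the calculation. The level is ωB97M-V/def2-TZVP//B3LYP-D3(BJ)/ma-def2-SVP (with p functions on hydrogen) in a conductor-like polarizable continuum model of acetonitrile and the energies are given in free energy (harmonic, 1 M), unless something else is named; a barrier is counted from the separated molecules; the geometries were optimised in that medium too. The saddle point of the step has a single imaginary frequency of 360i cm-1, and the path runs in one stage. Within that mode, of the stretching of the two forming and breaking bonds in the imaginary mode, S4-C7 makes up 55%. For the other bond of the same mode, of the stretching of the two forming and breaking bonds in the imaginary mode, C7-Br8 makes up 45%.

Between the two sides of the step the calculation finds a reaction energy of -0.7 kcal/mol in free energy (harmonic, 1 M) between the separate, relaxed molecules of the two sides at ωB97M-V/def2-TZVP//B3LYP-D3(BJ)/ma-def2-SVP (with p functions on hydrogen) in a conductor-like polarizable continuum model of acetonitrile. The frontier orbitals of the two molecules come next: the gap from the HOMO of partner B to the LUMO of partner A at B3LYP-D3(BJ)/ma-def2-SVP (with p functions on hydrogen), 7.4 eV, is larger than the gap from the HOMO of partner A to the LUMO of partner B at B3LYP-D3(BJ)/ma-def2-SVP (with p functions on hydrogen), 5.8 eV. The height of the saddle point can then be taken apart into what each molecule pays and what the pair recovers. The 1.2 kcal/mol of electronic energy to distort partner A, the 23.6 kcal/mol of electronic energy to distort partner B and the electronic interaction energy of -12.2 kcal/mol between them add up to the barrier of 12.6 kcal/mol in electronic energy above the separated molecules at B3LYP-D3(BJ)/ma-def2-SVP (with p functions on hydrogen) in a conductor-like polarizable continuum model of acetonitrile. On the height of the step, the calculation arrives at a barrier of 28.8 kcal/mol in free energy (harmonic, 1 M) above the separated molecules at ωB97M-V/def2-TZVP//B3LYP-D3(BJ)/ma-def2-SVP (with p functions on hydrogen) in a conductor-like polarizable continuum model of acetonitrile, and the blind forecast of 26.0 kcal/mol for the barrier in free energy (harmonic, 1 M) above the separated molecules at ωB97M-V/def2-TZVP//B3LYP-D3(BJ)/ma-def2-SVP (with p functions on hydrogen) in a conductor-like polarizable continuum model of acetonitrile lies 2.8 kcal/mol under the calculated value.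

The geometry is the next part of the answer, beginning with the bond that breaks. Partner B enters the path with C7-Br8 at 1.99 Å at the reactant end of the path. The optimised saddle point has C7-Br8 at 2.60 Å at the transition state, and the forecast of 2.45 Å for C7-Br8 is 0.15 Å shorter than the calculated value and counts as a hit. The bond that forms closes the path with S4-C7 at 1.83 Å at the product end of the path. The saddle point itself has S4-C7 at 2.51 Å at the transition state, and the forecast of 2.50 Å for S4-C7 is 0.01 Å shorter than the calculated value and counts as a hit. The guess that S4-C7 would be longer than C7-Br8 at the transition state, however, does not hold.

The electrons of the step remain to be followed. By bond order is meant the Wiberg bond order in the IAO basis, by charge the IAO charge, at B3LYP-D3(BJ)/ma-def2-SVP (with p functions on hydrogen). The path starts from S4 with a charge of 0.03 e at the reactant end of the path, C7 with a charge of -0.23 e and Br8 with a charge of -0.15 e. The saddle point has S4 with a charge of 0.25 e at the transition state, C7 with a charge of -0.11 e and Br8 with a charge of -0.67 e. Counted per molecule, partner A has given up 0.31 e of charge at the transition state, and partner B has taken up 0.31 e of charge at the transition state.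

How far have the two bonds come? The saddle point has a bond order of 0.39 for S4-C7 at the transition state and a bond order of 0.41 for C7-Br8. In terms of the way travelled, S4-C7 has covered 40% of the way to its product bond order, and C7-Br8 has covered 58% of the way to its product bond order. On average the two forming and breaking bonds stand at 49% of their change in bond order. The blind forecast that the transition state would be central holds: this is a central transition state.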